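`Fc1c(F)c(F)c(-c2cn[c:6]([N:7]=[N+:2]=[N-:4])[n:9]c2)c(F)c1F>>Fc1c(F)c(F)c(-c2cn[c:6]3[n:7][n:2][n:4][n:9]3c2)c(F)c1F`

`c1ccc(-c2cn[c:6]([N:7]=[N+:2]=[N-:4])[n:9]c2)cc1>>c1ccc(-c2cn[c:6]3[n:7][n:2][n:4][n:9]3c2)cc1`

The two reactions shown share their class: either one, taken from left to right as drawn, is an azide-tetrazole ring closure.

Same in both, the pentafluorophenyl member and the phenyl member: five labelled atoms carry the whole change, and they stand in the same places. On the left-hand side stands a six-membered ring with two ring nitrogens, N9 being one of them. Its carbon C6 lies next to N9 and bears an open azide chain: N7 on C6, then N2, then the terminal N4. N2 carries a formal plus charge and N4 a formal minus charge. On the right-hand side stands a neutral fused bicycle: a five-membered ring made of C6, N7, N2, N4 and N9 now shares C6 and N9 with the six-membered ring. N9-N4 is the one new bond, the bond that the right-hand side has and the left-hand side has not. No bond between two atoms is gone; the two formal charges are. The one changed group is the aryl ring on the six-membered ring: it bears five fluorines in the pentafluorophenyl member and five hydrogens in the phenyl member. On each side it sits on the ring carbon opposite C6. One unlabelled ring carbon lies between that carbon and N9, so the group stands further off from the atoms whose bonds change.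

Which member has the lower, that is the more negative, reaction energy is said only for differences above 1.0 kcal/mol; the structures of reactants and products were optimised once, in the gas phase, and both media use them; a reaction energy is, for both members, the difference between the reactant and the product, each at its lowest located minimum, left-hand side subtracted from right-hand side; the reaction energies compared are electronic ones, from the single level B3LYP-D3(BJ)/def2-SVP.

In the gas phase the pentafluorophenyl member shows a reaction energy of 7.4 kcal/mol, the phenyl member one of 6.1 kcal/mol, so that the phenyl member lies 1.3 kcal/mol lower.

In a conductor-like polarizable continuum model of toluene, 4.2 kcal/mol is computed as the reaction energy of the pentafluorophenyl member, 2.9 kcal/mol as that of the phenyl member; the difference comes to 1.3 kcal/mol, and the lower value belongs to the phenyl member.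

On paper, the phenyl member's reaction forwards and the pentafluorophenyl member's backwards add up to an exchange, whose energy is the phenyl member's reaction energy less the pentafluorophenyl member's.

On going from the gas phase to the conductor-like model of toluene the reaction energy of the pentafluorophenyl member shifts by -3.2 kcal/mol, the one of the phenyl member by -3.2 kcal/mol; the difference is -1.3 kcal/mol both times: unchanged to the tenth.

From 176 reactions of this class 217 pairs were formed and counted: by size, reaction energies shift by 3.1 kcal/mol in the median and differences change by 0.2 kcal/mol; eight in ten differences change by no more than 0.4 kcal/mol; a lower member can be named in the gas phase in 57 pairs: in the conductor-like model of toluene the same member is lower in 47, the other in none, and the call is too close in 10; this pair was itself counted.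

If the pair is a new one of this class, carry the difference in the gas phase over unchanged; eight times out of ten the difference in the conductor-like model of toluene lies within 0.4 kcal/mol of that; in 47 of the 57 ranked pairs the lower member stays the same; for a single reaction energy the median shift is 3.1 kcal/mol, two times the difference's 0.2 kcal/mol or more; what is measured is the change of medium, not the error of the continuum model.

The rule holds exactly here: the difference is the same to the tenth at both settings; and the phenyl member keeps the lower reaction energy from the gas phase to the conductor-like model of toluene.

How often such an estimate holds was counted on some computed cases of the class; for further cases it may hold less often.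

B3LYP-D3(BJ)/def2-SVP puts the gas-phase reaction energies too high: on the same geometries ωB97M-V/def2-TZVP gives +2.2 kcal/mol for the pentafluorophenyl member and +0.7 kcal/mol for the phenyl member. In toluene that makes -2.5 kcal/mol for the phenyl member, which is downhill, not uphill.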